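Follow the reaction `C[N+:9](=[CH2:1])[N-:4]C(=O)C(F)(F)F.CC(=O)N[CH:3]=[CH2:2]>>CC(=O)N[C@@H:3]1[CH2:1][N:9](C)[N:4](C(=O)C(F)(F)F)[CH2:2]1` along its path and state where its transition state lies and how high its barrier stands.

In `C[N+:9](=[CH2:1])[N-:4]C(=O)C(F)(F)F` the middle atom N9 carries a methyl group and a formal positive charge, and it is double-bonded to the methylene carbon C1. Its other neighbour, N4, carries the formal negative charge and bears the trifluoroacetyl group. The two ends of this dipole are therefore C1 and N4. In `CC(=O)N[CH:3]=[CH2:2]` the alkene carbon C3 bears the acetamido group through that group's nitrogen, and C2 is the unsubstituted methylene end. The step drawn here, read from left to right, is a 1,3-dipolar cycloaddition of an azomethine imine to an alkene.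

The drawn product is `CC(=O)N[C@@H:3]1[CH2:1][N:9](C)[N:4](C(=O)C(F)(F)F)[CH2:2]1`. C1 is bonded to C3 there and N4 to C2, so a ring closes through C3, C1, N9, N4 and C2. The product holds a five-membered ring with its two nitrogens side by side. In that ring the acetamido group stands on C3, the methyl group stays on N9 and the trifluoroacetyl group stays on N4. Two bonds form, C1-C3 and N4-C2. C1-N9 drops to a single bond, and C3-C2 drops to a single bond.

Energies are given in electronic energy at B3LYP-D3(BJ)/def2-SVP in the gas phase and a barrier is counted from the complex of the two partners, unless something else is named. Likewise, the bond orders are of Wiberg's kind, in the IAO basis. The calculated transition state has the endo shape, with the acetamido group as the reference group. The path has a single stage.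

The pairs to watch along the path are C1 with C3 and N4 with C2. In the calculation, 25% into the stretch of the path in which the bonds change, the electronic energy at B3LYP-D3(BJ)/def2-SVP in the gas phase stands at 13.1 kcal/mol above the complex of the two partners; C1-C3 is 2.51 Å long (bond order 0.12), N4-C2 is 2.44 Å long (0.12).

Where on this stretch does the transition state lie? The transition state lies at 51% of the stretch of the path in which the bonds change.

How high does that transition state stand? The calculation gives an 18.0 kcal/mol barrier above the complex of the two partners, in electronic energy at B3LYP-D3(BJ)/def2-SVP in the gas phase. Beside it stands a 19.5 kcal/mol barrier above the complex of the two partners, in electronic energy at ωB97M-V/def2-TZVP//B3LYP-D3(BJ)/def2-SVP in the gas phase.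

Is this transition state early or late? At the transition state the two forming bonds stand, on average, at 37% of their change in bond order; under 40% counts as early and over 60% as late, so it is early; the per cent of the stretch measures something else, the place on the way.

Beyond the transition state, the pairs to read are again C1 with C3 and N4 with C2. 75% into the stretch of the path in which the bonds change, the electronic energy at B3LYP-D3(BJ)/def2-SVP in the gas phase stands at 6.6 kcal/mol above the complex of the two partners; C1-C3 is 1.76 Å long (bond order 0.80), N4-C2 is 1.98 Å long (0.63). The point at 75% of that stretch is not the path's end: its energy stands 32.5 kcal/mol above the minimum at the product end of the path. For the whole step the calculation finds a reaction energy that comes to -25.9 kcal/mol between the minima at the two ends of the path, in electronic energy at B3LYP-D3(BJ)/def2-SVP in the gas phase.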